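What has to be made and broken in `C[N:1]=[N+:8]=[N-:6].C1CC[C:4](C2CC2)=[CH:3]C1>>C[N:1]1[N:8]=[N:6][C@@:4]2(C3CC3)CCCC[C@@H:3]12`? Take nothing on trust, and read the drawing atom by atom. Two bonds have to form: N1-C3 and N6-C4. N1 carries the methyl group and N6 is the terminal nitrogen of the azide chain, while C3 bears a hydrogen and C4 bears the cyclopropyl group. N1-N8 drops to a single bond, and C3-C4 drops to a single bond. In the product, C3 and C4 belong both to the six-membered carbon ring and to the new ring.

The step drawn here, read from left to right, is a 1,3-dipolar cycloaddition of an azide to an alkene.

What has to be known next? Where the calculation locates the saddle point, and by which method. At the saddle point the reacting atoms N1, N8, N6, C4 and C3 form a ring of five atoms. That structure and the minima on both sides were optimised at B3LYP-D3(BJ)/def2-SVP, and each other level here is a single point on those geometries. Here the level is B3LYP-D3(BJ)/def2-SVP in the gas phase, energies are told in electronic energy and a barrier is measured from the separated molecules, save where something else is named.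

A sceptic now asks how much of a barrier belongs to the level. What does a change of basis set alone do? In electronic energy in the gas phase, the change from B3LYP-D3(BJ)/def2-SVP to B3LYP-D3(BJ)/6-31G(d)//B3LYP-D3(BJ)/def2-SVP moves the barrier, counted from the separated molecules, by 0.7 kcal/mol: the two values count as about the same. And with the basis set kept and another functional in its place? In electronic energy in the gas phase, the change from B3LYP-D3(BJ)/def2-SVP to ωB97X-D/def2-SVP//B3LYP-D3(BJ)/def2-SVP raises the barrier, counted from the separated molecules, by 4.3 kcal/mol.

A shift is only a difference, and the values behind it still have to be seen. Keeping the structures of the saddle point and of the minima on both sides as B3LYP-D3(BJ)/def2-SVP gave them, the barrier in electronic energy above the separated molecules in the gas phase is 16.0 kcal/mol at B3LYP-D3(BJ)/def2-SVP, 15.3 kcal/mol at B3LYP-D3(BJ)/6-31G(d) and 20.3 kcal/mol at ωB97X-D/def2-SVP.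

One question stays open: what does each level say of the whole step, products against reactants? For the geometry's own level, the calculation arrives at a -30.2 kcal/mol reaction energy at B3LYP-D3(BJ)/def2-SVP in the gas phase, in electronic energy, between the separate, relaxed molecules of the two sides. The single point with the same basis change yields a -30.9 kcal/mol reaction energy at B3LYP-D3(BJ)/6-31G(d)//B3LYP-D3(BJ)/def2-SVP in the gas phase, in electronic energy, between the separate, relaxed molecules of the two sides. The single point with the other functional yields a -37.5 kcal/mol reaction energy at ωB97X-D/def2-SVP//B3LYP-D3(BJ)/def2-SVP in the gas phase, in electronic energy, between the separate, relaxed molecules of the two sides.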